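Student: How do these two molecules join, and how high is the barrier on the way?

Tutor: Let us start from the drawing and go patiently: `c1ccc([N+:9](=[CH2:8])[O-:4])cc1.C/[CH:5]=[CH:7]/C>>C[C@H:5]1[CH2:8][N:9](c2ccccc2)[O:4][C@@H:7]1C`. On the left stands a molecule in which N9 carries a phenyl ring, a formal positive charge and O4, and O4 has a formal negative charge. Next to N9 sits C8, a methylene end tied to N9 by a double bond. Apart from N9, C8 holds its two hydrogens. The other molecule has a double bond between C5 and C7, and each of these two carbons carries a methyl group and one hydrogen.

Now the right side. C8 is bonded to C5 and O4 is bonded to C7, so two new bonds form, C8-C5 and O4-C7. C8-N9 drops to a single bond, and C5-C7 drops to a single bond. The molecule on the right holds a ring of five atoms. In it, N9 keeps the phenyl ring, C5 and C7 keep their methyl groups, and N9 and O4 carry no formal charge.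

The step drawn here, read from left to right, is a 1,3-dipolar cycloaddition of a nitrone to an alkene.

What the drawing leaves open is the energy along the path and the place of the saddle point on it, and for those we turn to the calculation. Unless something else is named, barriers are counted from the complex of the two partners and given in electronic energy, in the gas phase, at B3LYP-D3(BJ)/def2-SVP. For the bonds, by bond order is meant the Wiberg bond order in the IAO basis.

Now follow the path from the reactant end and look at C8 and C5, and at O4 and C7, where the point at 23% of the stretch of the path in which the bonds change has an electronic energy at B3LYP-D3(BJ)/def2-SVP in the gas phase of 8.0 kcal/mol above the complex of the two partners, with 2.49 Å for C8-C5 (bond order 0.13), 2.43 Å for O4-C7 (0.11).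

Where does the transition state lie? The transition state lies at 45% of the stretch of the path in which the bonds change.

Is this transition state early or late by its bond orders? At the transition state the two forming bonds stand, on average, at 34% of their change in bond order; under 40% counts as early and over 60% as late, so it is early; the per cent of the stretch measures something else, the place on the way.

How high does it stand? The calculation arrives at a barrier that comes to 11.4 kcal/mol above the complex of the two partners, in electronic energy at B3LYP-D3(BJ)/def2-SVP in the gas phase. Beside it stands a barrier that comes to 15.4 kcal/mol above the complex of the two partners, in electronic energy at ωB97M-V/def2-TZVP//B3LYP-D3(BJ)/def2-SVP in the gas phase. The path has a single stage.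

Return to C8-C5 and O4-C7, where the point at 99% of the stretch of the path in which the bonds change has an electronic energy at B3LYP-D3(BJ)/def2-SVP in the gas phase of 23.2 kcal/mol below the complex of the two partners, with 1.57 Å for C8-C5 (bond order 0.96), 1.61 Å for O4-C7 (0.84). The path goes on beyond the point at 99% of that stretch: the energy there is still 6.6 kcal/mol above the minimum at the product end of the path. The calculation gives a reaction energy of -29.8 kcal/mol between the minima at the two ends of the path, in electronic energy at B3LYP-D3(BJ)/def2-SVP in the gas phase.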